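`C=C/[CH:4]=[N+:2](/C)[O-:7].c1coc(C[C:6]#[CH:3])n1>>C=C[C@H:4]1[N:2](C)[O:7][C:6](Cc2ncco2)=[CH:3]1`

`C=C/[CH:4]=[N+:2](/C)[O-:7].FC(F)(F)OC[C:6]#[CH:3]>>C=C[C@@H:4]1[N:2](C)[O:7][C:6](COC(F)(F)F)=[CH:3]1`

Read from left to right, both reactions drawn here are of one class: each is a 1,3-dipolar cycloaddition of a nitrone to an alkyne.

Same nitrone in the oxazol-2-yl member and the trifluoromethoxy member, and the same alkyne core. In the nitrone, C4 carries a hydrogen and a vinyl group and is double-bonded to N2, the formally positive nitrogen. N2 also holds a methyl group and O7, the formally negative oxygen. The alkyne is terminal: C3 holds the hydrogen, C6 holds a methylene carbon, and C3-C6 is the triple bond.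

Bonds, for both: C4-C3 and O7-C6 form. C4-N2 drops to a single bond, and C3-C6 drops to a double bond. No bond breaks as drawn.

The one changed group hangs on that methylene carbon. In the oxazol-2-yl member it is an oxazole ring, joined through the ring carbon that lies between its oxygen and its nitrogen. In the trifluoromethoxy member it is an oxygen carrying a trifluoromethyl group. Either way, the methylene carbon stands between the group and C6, so the group is on no reacting atom and next to none.

Each product has a new five-membered ring, running C4, N2, O7, C6, C3. It keeps the vinyl group on C4, the methyl group on N2 and the methylene carbon with its group on C6.

No lower barrier is named where the two lie within 1.0 kcal/mol; both kinds of energy rest on the geometries computed at B3LYP-D3(BJ)/def2-SVP, and the harmonic frequencies are computed there too; every barrier below is computed at B3LYP-D3(BJ)/def2-SVP in the gas phase; a barrier means, for both members, the height above the separated molecules; for the free energies every molecule counts as an ideal gas at 1 atm and 298.15 K; from two separated molecules a barrier in free energy also counts the free motion that is lost when the two move as one at the saddle point, which the electronic energy leaves out.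

The oxazol-2-yl member's barrier stands at 9.5 kcal/mol and the trifluoromethoxy member's at 7.4 kcal/mol in electronic energy; between the two lies a gap of 2.1 kcal/mol, the trifluoromethoxy member being the lower.

The oxazol-2-yl member comes to a barrier of 22.9 kcal/mol in free energy, the trifluoromethoxy member to one of 20.9 kcal/mol; the trifluoromethoxy member's is the lower by 2.0 kcal/mol.

The barriers move by +13.4 kcal/mol for the oxazol-2-yl member and by +13.5 kcal/mol for the trifluoromethoxy member between electronic energy and free energy; the gap between the two, counted as the trifluoromethoxy member's barrier less the oxazol-2-yl member's, changes from -2.1 kcal/mol to -2.0 kcal/mol, by 0.1 kcal/mol.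

Over 264 counted pairs, made of 272 reactions of this class, the sizes of the moves have these medians: 13.4 kcal/mol for a barrier, 0.5 kcal/mol for a gap; for eight of ten gaps the move is 0.9 kcal/mol or less; among the 181 pairs with a called gap in electronic energy the order is the same in free energy for 162, the other way round for none and too close to call for 19; this pair is one of those counted.

Should a further pair of this class come up, the gap in electronic energy stands for the gap in free energy, give or take 0.9 kcal/mol in eight cases of ten; a single barrier is another matter: its median move, 13.4 kcal/mol, is at least twice the gap's, 0.5 kcal/mol; the 0.9 kcal/mol comes from the spread of the gaps' moves and holds nothing of the error of the harmonic treatment.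

The gap of this pair moves by 0.1 kcal/mol, which lies within the 0.9 kcal/mol of eight in ten; and the order stands: the lower barrier is the trifluoromethoxy member's in electronic energy and in free energy.

How often such an estimate holds was counted on some computed cases of the class; for further cases it may hold less often.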